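In the reactant `[CH2:7]=[C:5]([CH2:9][N+:3](C)(C)[O-:8])C(F)F`, N3 carries two methyl groups, the oxygen O8 and the methylene carbon C9. N3 bears the formal positive charge and O8 the formal negative charge. C9 is joined to C5, which also holds a difluoromethyl group and a double bond to the methylene end C7. O8 and C7 are the two ends of the chain O8, N3, C9, C5, C7. The step as drawn is `C[N+:3](C)([CH2:9][C:5](C(F)F)=[CH2:7])[O-:8]>>C[N:3](C)[O:8][CH2:7][C:5](C(F)F)=[CH2:9]`. The new bond C7-O8 forms, and C9-N3 breaks. C5-C9 rises to a double bond, and C7-C5 drops to a single bond. N3 keeps its two methyl groups, C5 keeps the difluoromethyl group, and the product carries no formal charges. As drawn, from left to right, this step is a [2,3]-Meisenheimer rearrangement of an allylic amine oxide.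

The saddle point and the minima on both sides were optimised at B3LYP-D3(BJ)/def2-SVP, and every other level here is a single point on those geometries. How high is the barrier to this allyl transfer from N3 to O8? How far does that number differ from level to level? And where does the product lie relative to the reactant? Unless the sentence names something else, read every energy as electronic energy at B3LYP-D3(BJ)/def2-SVP in the gas phase and every barrier as measured from the reactant at its lowest located minimum.

The shifts come first, one functional after another. To begin, in electronic energy in the gas phase, the change from B3LYP-D3(BJ)/def2-SVP to PBE0-D3(BJ)/def2-SVP//B3LYP-D3(BJ)/def2-SVP raises the barrier, counted from the reactant at its lowest located minimum, by 2.6 kcal/mol. The same functional on a second basis set comes next: in electronic energy in the gas phase, the change from B3LYP-D3(BJ)/def2-SVP to PBE0-D3(BJ)/def2-TZVP//B3LYP-D3(BJ)/def2-SVP raises the barrier, counted from the reactant at its lowest located minimum, by 5.2 kcal/mol. A further functional enters on the basis set of the opening comparison: in electronic energy in the gas phase, the change from B3LYP-D3(BJ)/def2-SVP to ωB97X-D/def2-SVP//B3LYP-D3(BJ)/def2-SVP raises the barrier, counted from the reactant at its lowest located minimum, by 5.8 kcal/mol. The second basis set returns under another functional: in electronic energy in the gas phase, the change from B3LYP-D3(BJ)/def2-SVP to ωB97M-V/def2-TZVP//B3LYP-D3(BJ)/def2-SVP raises the barrier, counted from the reactant at its lowest located minimum, by 9.9 kcal/mol. The last level brings a basis set of its own: in electronic energy in the gas phase, the change from B3LYP-D3(BJ)/def2-SVP to M06-2X/6-31G(d)//B3LYP-D3(BJ)/def2-SVP raises the barrier, counted from the reactant at its lowest located minimum, by 9.5 kcal/mol.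

Now the barriers themselves, in the same sequence. The calculation starts from a 12.3 kcal/mol barrier in electronic energy above the reactant at its lowest located minimum at B3LYP-D3(BJ)/def2-SVP in the gas phase. The opening single point gives the step a 14.9 kcal/mol barrier in electronic energy above the reactant at its lowest located minimum at PBE0-D3(BJ)/def2-SVP//B3LYP-D3(BJ)/def2-SVP in the gas phase. Next in the series stands a 17.5 kcal/mol barrier in electronic energy above the reactant at its lowest located minimum at PBE0-D3(BJ)/def2-TZVP//B3LYP-D3(BJ)/def2-SVP in the gas phase. The third single point yields an 18.1 kcal/mol barrier in electronic energy above the reactant at its lowest located minimum at ωB97X-D/def2-SVP//B3LYP-D3(BJ)/def2-SVP in the gas phase. The fourth has a 22.2 kcal/mol barrier in electronic energy above the reactant at its lowest located minimum at ωB97M-V/def2-TZVP//B3LYP-D3(BJ)/def2-SVP in the gas phase. The series closes with a 21.8 kcal/mol barrier in electronic energy above the reactant at its lowest located minimum at M06-2X/6-31G(d)//B3LYP-D3(BJ)/def2-SVP in the gas phase.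

The two ends of the path remain to be compared. For the conversion of the amine oxide into its product, the calculation starts from a reaction energy that comes to -13.9 kcal/mol in electronic energy between the reactant and the product, each at its lowest located minimum at B3LYP-D3(BJ)/def2-SVP in the gas phase. The opening single point gives a reaction energy that comes to -13.3 kcal/mol in electronic energy between the reactant and the product, each at its lowest located minimum at PBE0-D3(BJ)/def2-SVP//B3LYP-D3(BJ)/def2-SVP in the gas phase. Next stands a reaction energy that comes to -9.8 kcal/mol in electronic energy between the reactant and the product, each at its lowest located minimum at PBE0-D3(BJ)/def2-TZVP//B3LYP-D3(BJ)/def2-SVP in the gas phase. The third single point yields a reaction energy that comes to -14.1 kcal/mol in electronic energy between the reactant and the product, each at its lowest located minimum at ωB97X-D/def2-SVP//B3LYP-D3(BJ)/def2-SVP in the gas phase. The fourth has a reaction energy that comes to -10.4 kcal/mol in electronic energy between the reactant and the product, each at its lowest located minimum at ωB97M-V/def2-TZVP//B3LYP-D3(BJ)/def2-SVP in the gas phase. The last entry is a reaction energy that comes to -13.3 kcal/mol in electronic energy between the reactant and the product, each at its lowest located minimum at M06-2X/6-31G(d)//B3LYP-D3(BJ)/def2-SVP in the gas phase.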